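The bonds to be made and broken are read from the reaction `C[C:4]([O:8][CH2:6][C:7](c1ccc([N+](=O)[O-])cc1)=[CH2:2])=[S:9]>>C[C:4](=[O:8])[S:9][CH2:2][C:7](c1ccc([N+](=O)[O-])cc1)=[CH2:6]`: S9-C2 forms and O8-C6 breaks. The starting molecule is a sulfur analogue of an acetate ester: C4 bears a methyl group, a double bond to S9 and a single bond to O8. From O8 the chain runs through the methylene carbon C6 to C7, which bears a phenyl ring with a nitro group in the para position and a double bond to the terminal methylene carbon C2. Beyond O8 and C7, C6 bears two hydrogens; C2 likewise bears two hydrogens. The reacting atoms S9, C4, O8, C6, C7 and C2 form a ring of six atoms at the transition state, and its shape is a chair: they lie roughly as in the chair form of cyclohexane, not as in its boat form. In the product, C4-O8 rises to a double bond and S9-C4 drops to a single bond, leaving C4 a carbonyl carbon joined to sulfur. C6-C7 rises to a double bond and C7-C2 drops to a single bond, leaving C6 the new terminal methylene carbon and C2 a methylene carbon on S9.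

We have computed 34 reactions of this reaction's class ourselves and counted them into a card (the numbers of one class's reactions, counted together); as drawn, each of them is a [3,3] rearrangement of an O-allylic thiono compound to the S-allylic thiolo compound, drawn as one step; without exception they start from an O-allylic S-methyl xanthate, N,N-dimethylthionocarbamate, O-methyl thionocarbonate or thionoacetate whose allyl part bears one group, an aromatic ring, on the middle carbon, an O-allyl S-aryl xanthate, or an O-allyl thionoester with an aromatic ring on the thiocarbonyl carbon; where a reaction has more than one path, the card counts the one that passes through a chair-shaped saddle point. A barrier counts from the minimum at the reactant end of the path; all energies are electronic, at ωB97M-V/def2-TZVP//B3LYP-D3(BJ)/def2-SVP in the gas phase. With 24.4 kcal/mol as their median, eight of ten of the card's barriers fall between 20.8 kcal/mol and 32.6 kcal/mol. As an estimate for a member left out, the median of the others has a mean absolute error of 3.7 kcal/mol; for 47% of the members it lies within two kcal/mol. The other members' median gives this reaction 24.0 kcal/mol. This reaction's own calculation finds a barrier of 32.6 kcal/mol. Held against the range that eight in ten of the card's barriers fill, this barrier lies at its upper edge, within 0.1 kcal/mol of that end. The estimate came out 8.6 kcal/mol too low, a miss larger than the card's mean error of 3.7 kcal/mol. At the saddle point, for S9-C2 eight of ten of the card's reactions have 2.55 Å to 2.68 Å, the card estimates 2.59 Å, and the calculation gives 2.55 Å; for O8-C6 eight of ten of the card's reactions have 1.88 Å to 1.92 Å, the card estimates 1.91 Å, and the calculation gives 1.87 Å.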